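The bonds to be made and changed can be read off `CO[C:6]([CH:9]=[CH2:4])=[CH2:1].C[N:2]=[O:7]>>CO[C:6]1=[CH:9][CH2:4][N:2](C)[O:7][CH2:1]1`. C4-N2 and C1-O7 are the two new bonds. No bond breaks outright; the other changes are changes of order in C9-C6, C4-C9, C6-C1 and N2-O7.

As drawn, from left to right, this step is a hetero-Diels-Alder reaction of a diene with a heterodienophile.

Which molecule brings which atoms? The diene `CO[C:6]([CH:9]=[CH2:4])=[CH2:1]` is a chain of four carbons in the sequence C1, C6, C9, C4. C1 and C4 are its two methylene ends. C6 carries a methoxy group through its oxygen, and C9 carries one hydrogen. The heterodienophile `C[N:2]=[O:7]` brings two reacting atoms: N2, which carries a methyl group, and O7, which has no other substituent.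

Which end of the diene meets which atom of the heterodienophile? C4, the methylene end attached to C9, bonds to N2. C1, the methylene end attached to the methoxy-bearing C6, bonds to O7.

What becomes of the multiple bonds? C6-C1 and C4-C9 are the double bonds of the diene, and C9-C6 is the single bond between them. C6-C1 drops to a single bond, and C4-C9 drops to a single bond. C9-C6 rises to a double bond. N2-O7, the double bond of the heterodienophile, drops to a single bond.

What is new in the product `CO[C:6]1=[CH:9][CH2:4][N:2](C)[O:7][CH2:1]1`? It has a six-membered ring with nitrogen and oxygen as neighbours. N2 keeps its methyl group, and the methoxy group remains on C6.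

What shape does the transition state have? It is exo, and at the saddle point the reacting atoms form a ring of six atoms.

Gas phase, electronic energies, barriers from the separated molecules; the geometries come from B3LYP-D3(BJ)/def2-SVP. This step's barrier is 13.4 kcal/mol at B3LYP-D3(BJ)/def2-SVP and 24.3 kcal/mol at ωB97M-V/def2-TZVP: it moves by +10.9 kcal/mol. For that change the class's median is +5.2 kcal/mol over 638 steps computed alike; eight of ten lie between +1.3 kcal/mol and +9.4 kcal/mol; this step lies over the upper end of that span. Add the class's median to a barrier at B3LYP-D3(BJ)/def2-SVP: in eight of ten or more of these steps the sum lay within 4.2 kcal/mol of the barrier at ωB97M-V/def2-TZVP; on a next step of the class allow for as much. Tried on this step: 18.6 kcal/mol expected, 24.3 kcal/mol found at ωB97M-V/def2-TZVP: off by 5.7 kcal/mol, outside the allowance.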